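Let us begin with the groups on the board, and here is the step as drawn: `C[N+:5](C)([O-:4])[CH2:7][CH2:3]C(F)(F)C(F)(F)F>>C[N:5](C)[OH:4].FC(F)(F)C(F)(F)[CH:3]=[CH2:7]`. N5 carries two methyl groups and O4, and the formal charges sit on those two atoms, plus on N5 and minus on O4. C7 is the methylene on N5. C3, next to it, holds H3 and the pentafluoroethyl group. Reading across the arrow, H3-O4 forms, H3-C3 breaks and C7-N5 breaks, and C3-C7 rises to a double bond.

The step drawn here, read from left to right, is a Cope elimination.

Before any numbers, we ask what the structures alone would suggest. The forecaster reasoned that the pentafluoroethyl group would make H3 more acidic. It reasoned that proton transfer to O4 should then be somewhat easier than in an unsubstituted case. The barrier would sit somewhat below that of the plain alkyl compound. The forecaster judged that the fluorinated alkene would not be particularly stable. The forecaster reasoned that an electronic energy would count no entropy. It expected a reaction energy mildly on the uphill side.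

Now we need a scale. The level is ωB97M-V/def2-TZVP//B3LYP-D3(BJ)/def2-SVP in the gas phase and the energies are given in electronic energy, unless something else is named; a barrier is counted from the reactant at its lowest located minimum.

How high is the saddle point? The calculation gives a barrier in electronic energy above the reactant at its lowest located minimum at ωB97M-V/def2-TZVP//B3LYP-D3(BJ)/def2-SVP in the gas phase that comes to 19.6 kcal/mol. The blind forecast of 27.0 kcal/mol for the barrier in electronic energy above the reactant at its lowest located minimum at ωB97M-V/def2-TZVP//B3LYP-D3(BJ)/def2-SVP in the gas phase was 7.4 kcal/mol too high.

Let us walk along the kinds of energy, one at a time. Zero-point energy is the energy of vibration that a molecule retains even in its lowest state. With that term included, we reach a barrier in electronic energy with zero-point energy above the reactant at its lowest located minimum at ωB97M-V/def2-TZVP//B3LYP-D3(BJ)/def2-SVP in the gas phase that comes to 15.7 kcal/mol. Enthalpy brings us to a barrier in enthalpy above the reactant at its lowest located minimum at ωB97M-V/def2-TZVP//B3LYP-D3(BJ)/def2-SVP in the gas phase that comes to 15.7 kcal/mol. On the board, free energy comes next, with a barrier in free energy (harmonic, 1 atm) above the reactant at its lowest located minimum at ωB97M-V/def2-TZVP//B3LYP-D3(BJ)/def2-SVP in the gas phase that comes to 16.1 kcal/mol. A different treatment of the low modes brings a barrier in free energy (low modes after Grimme, 1 atm) above the reactant at its lowest located minimum at ωB97M-V/def2-TZVP//B3LYP-D3(BJ)/def2-SVP in the gas phase that comes to 16.0 kcal/mol. With the standard state changed, we arrive at a barrier in free energy (low modes after Grimme, 1 M) above the reactant at its lowest located minimum at ωB97M-V/def2-TZVP//B3LYP-D3(BJ)/def2-SVP in the gas phase that comes to 16.0 kcal/mol.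

Where does the step lead? The path ends with a 4.7 kcal/mol reaction energy in electronic energy between the minima at the two ends of the path at ωB97M-V/def2-TZVP//B3LYP-D3(BJ)/def2-SVP in the gas phase. The same ends carry a 2.0 kcal/mol reaction energy in electronic energy between the minima at the two ends of the path at B3LYP-D3(BJ)/def2-SVP in the gas phase. We then write down a 9.8 kcal/mol reaction energy in electronic energy between the separate, relaxed molecules of the two sides at ωB97M-V/def2-TZVP//B3LYP-D3(BJ)/def2-SVP in the gas phase. The blind forecast of 4.0 kcal/mol for the reaction energy in electronic energy between the separate, relaxed molecules of the two sides at ωB97M-V/def2-TZVP//B3LYP-D3(BJ)/def2-SVP in the gas phase was 5.8 kcal/mol too low.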